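Two substituents stand on the ring of `CCC(=O)C[c:1]1[n:6][n:3][n:4](C)[n:2]1`: C1 carries a carbon side chain, and N4 carries a methyl group. The side chain begins with a methylene carbon attached directly to C1. That methylene carbon is bonded to the carbon of a ketone carbonyl group, and an ethyl group stands on the other side of the carbonyl. N2, N3 and N6 carry no substituent. The ring is a tetrazole. It has five atoms, one carbon and four nitrogens. Read round from C1, the atoms run N6, N3, N4, N2, and N2 is bonded back to C1. C1 therefore stands between N6 and N2, while N4 stands between N3 and N2. The ketone group is separated from the ring by the methylene carbon. The reaction as drawn is `CCC(=O)C[c:1]1[n:6][n:3][n:4](C)[n:2]1>>CCC(=O)C[C:1]#[N+:2][N-:4]C.[N:6]#[N:3]`. In it, C1-N6 and N4-N3 break, and the ring opens at these two places. N6 and N3 leave as one molecule, `[N:6]#[N:3]`, which is dinitrogen, and N3-N6 is drawn there as a triple bond. The remaining ring atoms C1, N2 and N4 form an open chain in `CCC(=O)C[C:1]#[N+:2][N-:4]C`, a nitrile imine. N2 stays bonded to both C1 and N4 and is the middle atom of this chain. C1-N2 is drawn in the product as a triple bond, with a formal positive charge on N2, and N4 bears a formal negative charge. The side chain stays on C1, which is the carbon end of the nitrile imine. The methyl group stays on N4, which is the nitrogen end. The methylene carbon, the ketone group and the ethyl group keep their bonds as drawn. Neither product contains a ring.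
For this reaction's class there is a card, counted over 39 reactions that we computed ourselves; as drawn, each is a loss of dinitrogen from a 2,5-disubstituted tetrazole to a nitrile imine, and each has a path that joins its two ends; all of them have an acceptor group, an alkyl group or a substituted alkyl group as their varied group. The level is ωB97M-V/def2-TZVP//B3LYP-D3(BJ)/def2-SVP in the gas phase, the energies are electronic, and a barrier counts from the minimum at the reactant end of the path. The card's barriers have a median of 51.5 kcal/mol; eight of ten lie between 45.7 kcal/mol and 52.9 kcal/mol. Tried on its own members, each left out in turn, the median of the others misses the calculated barrier by 2.3 kcal/mol on the mean; 79% of these estimates lie within two kcal/mol. Left out in its turn, this reaction is given 51.5 kcal/mol. Computed for this reaction itself, the barrier is 51.5 kcal/mol. This barrier lies inside the span in which eight of ten of the card's barriers lie. The estimate came out exactly right, to the tenth; the card's mean error is 2.3 kcal/mol. At the saddle point, for C1-N6 eight of ten of the card's reactions have 1.78 Å to 1.83 Å, the card estimates 1.81 Å, and the calculation gives 1.81 Å; for N4-N3 eight of ten of the card's reactions have 2.13 Å to 2.26 Å, the card estimates 2.16 Å, and the calculation gives 2.15 Å. Judged by how far the bond changes have come, the transition state is late.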